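Start with what the drawing shows you: `Cl[C:6]([CH:4]=[CH2:2])=[CH2:5].CC/[CH:3]=[N:8]/C>>CC[C@H:3]1[CH2:2][CH:4]=[C:6](Cl)[CH2:5][N:8]1C`. On the left stand the diene `[CH2:2]=[CH:4][C:6](=[CH2:5])Cl` and the imine `CC/[CH:3]=[N:8]/C`. Which groups sit where? The chlorine sits on C6, and C6 gains no new bond of its own. Its neighbours are C4 and C5, and C5 is one of the atoms that must bond. An ethyl group sits on C3 and a methyl group on N8. Two bonds form, C2-C3 and C5-N8, and a ring of six atoms closes. Now exchange the chlorine for a methyl group on the same carbon, and you have the other member of the pair: `C[C:6]([CH:4]=[CH2:2])=[CH2:5].CC/[CH:3]=[N:8]/C>>CC[C@@H:3]1[CH2:2][CH:4]=[C:6](C)[CH2:5][N:8]1C`.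

What would you expect from the structures alone? The forecaster reasoned that the diene would supply electron density to the imine. It expected a methyl group on C6 to raise the diene's occupied orbital and help that push. It expected chlorine to pull electron density out of the diene and make the transfer less favourable. The forecaster concluded that the methyl member would have the lower barrier. It also guessed a figure for the gap between the two.

The setting, unless another is named: electronic energy, ωB97M-V/def2-TZVP//B3LYP-D3(BJ)/def2-SVP, the gas phase, with a barrier measured from the separated molecules. Each member's transition state is the endo one; the exo paths are not compared here. The order of the pair: the blind forecast that the methyl member would have the lower barrier does not hold: the barrier in electronic energy above the separated molecules at ωB97M-V/def2-TZVP//B3LYP-D3(BJ)/def2-SVP in the gas phase for the chloro member, 27.4 kcal/mol, is lower than that for the methyl member, 29.2 kcal/mol. And the width of the gap? The blind forecast of 1.5 kcal/mol for the gap by which the methyl member would lie below the other, both barriers taken in electronic energy above the separated molecules at ωB97M-V/def2-TZVP//B3LYP-D3(BJ)/def2-SVP in the gas phase, came out 3.3 kcal/mol too large.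

What does the exchange do to the barrier? In the calculation, the barrier in electronic energy above the separated molecules at ωB97M-V/def2-TZVP//B3LYP-D3(BJ)/def2-SVP in the gas phase of the chloro member lies 1.8 kcal/mol below that of the methyl member.

Now turn to the transition states. By bond order is meant the Wiberg bond order in the IAO basis, by charge the IAO charge, at B3LYP-D3(BJ)/def2-SVP. The group stands on C6, and C5 is its neighbour. The bond to ask about now is C5-N8. In the optimised structures, C5-N8 at the transition state of the chloro member, 2.03 Å, is shorter than that bond at the transition state of the methyl member, 2.09 Å. What about both forming bonds in each member? The chloro saddle point shows 2.23 Å for C2-C3 and 2.03 Å for C5-N8 at the transition state of the chloro member. The methyl saddle point shows 2.20 Å for C2-C3 and 2.09 Å for C5-N8 at the transition state of the methyl member. Set the remaining quantities side by side, and the two members are about the same in the C2-C3 distance, the charge on C2, the charge on C5, the charge on C3 and the charge on N8, all at the transition state.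

How evenly do the bonds change? C5-N8 and C2-C3 are about equally far along at the transition state of the methyl member. And where on the path does each saddle point stand? The transition state of the methyl member is early, and the transition state of the chloro member is central.

Where does the step end? The chloro member ends at `CC[C@H:3]1[CH2:2][CH:4]=[C:6](Cl)[CH2:5][N:8]1C` and the methyl member at `CC[C@@H:3]1[CH2:2][CH:4]=[C:6](C)[CH2:5][N:8]1C`, each with its ring double bond now between C4 and C6. For the two ends of the path, the reaction energy in electronic energy between the separate, relaxed molecules of the two sides at ωB97M-V/def2-TZVP//B3LYP-D3(BJ)/def2-SVP in the gas phase for the chloro member, -33.7 kcal/mol, is lower than that for the methyl member, -32.3 kcal/mol.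

One last pair of barriers for you to set beside the first: the barrier in electronic energy above the separated molecules at B3LYP-D3(BJ)/def2-SVP in the gas phase for the chloro member, 21.3 kcal/mol, is lower than that for the methyl member, 22.9 kcal/mol.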